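Start with which groups sit on and next to the reacting atoms in this reaction: `CC[C:1]1=[CH:3][CH2:4]S[CH2:6]1>>CC[c:1]1[cH:3][cH:4]s[cH:6]1.[H][H]`. The step drawn here, read from left to right, is a loss of dihydrogen from a five-membered ring (a 1,4-elimination across the ring).

What do you see at the two carbons that give up hydrogen? C4 and C6 are both methylene carbons, and each is bonded to the ring sulfur, so sulfur stands directly between them. Neither carries a substituent: each has two hydrogens, the sulfur and one further ring carbon. For C4 that neighbour is C3, which bears one hydrogen. For C6 it is C1, which bears the ethyl group and no hydrogen. The ring has five members, four carbons and one sulfur, and its one double bond joins C1 and C3. So the ethyl group stands on a doubly bonded ring carbon, directly next to C6 and two bonds away from C4.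

Which hydrogens leave? Each methylene carbon has two, and one leaves from each: call them H4 on C4 and H6 on C6. The other hydrogen on each carbon stays in place. What breaks, then? Two bonds: H4-C4 breaks and C6-H6 breaks. And what forms? One new bond as drawn: H4-H6 forms, joining two hydrogens that start on different carbons.

Does the ring open? No. The remaining changes are changes of order within the ring. C4-C3 rises to a double bond, C1-C6 rises to a double bond, and C3-C1 drops to a single bond. Both bonds to sulfur stay as drawn, and the ethyl group stays on C1.

What is new in the product is the thiophene ring, in which C4 and C6 now bear one hydrogen each, and beside it stands one molecule of dihydrogen.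

Counted from the reactant at its lowest located minimum; in this class one molecule passes through the saddle point; all at B3LYP-D3(BJ)/def2-SVP, geometries and harmonic frequencies too, as an ideal gas at 298.15 K and 1 atm. A Gibbs free energy of activation adds to the electronic barrier the changes in zero-point energy, thermal enthalpy and, times minus the temperature, entropy. This reaction's barrier: 60.9 kcal/mol in electronic energy, 56.6 kcal/mol in free energy; the correction is -4.3 kcal/mol. Over 159 counted reactions of the class: a median of -4.1 kcal/mol, -4.8 kcal/mol to -3.7 kcal/mol for four in five; here it lies inside that range. A margin of 0.7 kcal/mol around the electronic barrier less 4.1 kcal/mol took in at least four in five of these reactions: keep it for a further reaction. 60.9 kcal/mol less 4.1 kcal/mol leaves 56.8 kcal/mol; computed: 56.6 kcal/mol; the gap, 0.2 kcal/mol, lies inside the margin.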